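Take `CC[N:4]=[N+:1]=[N-:9].Clc1ccc([C:8]#[CH:3])cc1>>CC[n:4]1[n:1][n:9][c:8](-c2ccc(Cl)cc2)[cH:3]1`. Two bonds have to be made, N4-C3 and N9-C8, and no bond in the drawing breaks outright: the nitrogen chain of `CC[N:4]=[N+:1]=[N-:9]` and the carbon-carbon triple bond of `Clc1ccc([C:8]#[CH:3])cc1` each stay in one piece, and the two molecules close into the five-membered ring of `CCn1cc(-c2ccc(Cl)cc2)nn1`.

Now look at what sits on those atoms. In the alkyne, C8 carries the chlorophenyl ring and C3 carries a hydrogen. In the azide, N4 carries the ethyl group and N9 is the terminal nitrogen. Can the atoms pair up any other way? Yes, and you can write it straight down: `CC[N:4]=[N+:1]=[N-:9].Clc1ccc([C:8]#[CH:3])cc1>>CC[n:4]1[n:1][n:9][cH:3][c:8]1-c1ccc(Cl)cc1`. The new bonds are now N4-C8 and N9-C3, and the ring comes out as `CC[n:4]1[n:1][n:9][cH:3][c:8]1-c1ccc(Cl)cc1`. Compare the two products. In `CC[n:4]1[cH:3][c:8](-c2ccc(Cl)cc2)[n:9][n:1]1` the ring carbon next to the ethyl nitrogen carries a hydrogen, and in `CC[n:4]1[n:1][n:9][cH:3][c:8]1-c1ccc(Cl)cc1` it carries the chlorophenyl ring. The names say the same thing: C8 meets N9 on the substituted carbon at terminal nitrogen path, and C8 meets N4 on the substituted carbon at substituted nitrogen path.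

So you have a fork, and you should ask three things of it. How far has each new bond come at each transition state? How high is each barrier? And where do the two transition states differ?

A word on the yardstick for the bonds: the bond orders are of Wiberg's kind, in the IAO basis and the charges are IAO charges, at B3LYP-D3(BJ)/def2-SVP.

Start with the substituted carbon at terminal nitrogen path. In the calculation, N4-C3 has covered 23% of the way to its product bond order at the transition state of the substituted carbon at terminal nitrogen path, and N9-C8 has covered 20% of the way to its product bond order. Which of the two has come further? At the transition state of the substituted carbon at terminal nitrogen path, N4-C3 and N9-C8 are about equally far along.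

Now take the substituted carbon at substituted nitrogen path. Here N4-C8 has covered 20% of the way to its product bond order at the transition state of the substituted carbon at substituted nitrogen path, and N9-C3 has covered 24% of the way to its product bond order. Is either bond out in front this time? At the transition state of the substituted carbon at substituted nitrogen path, N9-C3 and N4-C8 are about equally far along. And where do these saddle points lie along their paths? The transition state is early in both paths.

Time for the energies. What follows is electronic energy at ωB97M-V/def2-TZVP on geometries from B3LYP-D3(BJ)/def2-SVP in the gas phase, with each barrier counted from the separated molecules, wherever nothing else is named. How high is each barrier, then? From the substituted carbon at terminal nitrogen path to the substituted carbon at substituted nitrogen path the barrier in electronic energy above the separated molecules at ωB97M-V/def2-TZVP//B3LYP-D3(BJ)/def2-SVP in the gas phase goes down by 1.6 kcal/mol, from 19.9 kcal/mol to 18.3 kcal/mol. That brings you to the verdict: the substituted carbon at substituted nitrogen path is favoured over the substituted carbon at terminal nitrogen path, of the paths computed.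

Where do the two transition states differ? Begin with the nitrogen ends of the new bonds: the two paths are about the same in the charge on N4 and the charge on N9, all at the transition state. Next come the two alkyne carbons, where you can read a charge of -0.20 e on C3 at the transition state of the substituted carbon at terminal nitrogen path and a charge of -0.06 e on C8. Set beside them a charge of -0.21 e on C3 at the transition state of the substituted carbon at substituted nitrogen path and a charge of -0.02 e on C8.

What about the two products? The reaction energy in electronic energy between the separate, relaxed molecules of the two sides at ωB97M-V/def2-TZVP//B3LYP-D3(BJ)/def2-SVP in the gas phase on the substituted carbon at terminal nitrogen path, -76.2 kcal/mol, is lower than that on the substituted carbon at substituted nitrogen path, -74.3 kcal/mol.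

Finally, here are the barriers once again, for you to lay beside the gap you have already seen: the barrier in electronic energy above the separated molecules at B3LYP-D3(BJ)/def2-SVP in the gas phase on the substituted carbon at terminal nitrogen path, 14.5 kcal/mol, is higher than that on the substituted carbon at substituted nitrogen path, 12.7 kcal/mol.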